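The part that moves in this set of molecules is the hinge of a biaryl core, the lone bond that ties one aromatic ring to the other. The step, each time, is a rotation about the bond between two aromatic rings, by way of the flat form. I have taken the drawings in turn and read the atoms beside each hinge first, and the chain ends after them, as that is the order in which I look at a new series. The origin of energies and structures is OrbMol v2, a neural network potential.

The first drawing is `CCCNC(=O)c1n[n:2][c:7]2c(cc[cH:1][c:3]2-[c:6]2[c:5](OC)ccn[cH:8]2)c1N`, compound P. Here C3-C6 joins the benzene half of a fused ring system to a methoxypyridine, and the other half of that fused system holds an amino group, a propyl amide and the ring nitrogen N2, which sits on C7. Around C3-C6 of compound P, C7 belongs to a fused ring, C1 bears a hydrogen, C5 bears a methoxy group and C8 bears a hydrogen. In the flat form of compound P C7 lines up with C8, and C1 with C5. The twist of one ring against the other of compound P reads 0° at the transition state, against about 60° in the form it leaves and about 60° in the form it reaches. At the transition state, where C7 of compound P meets C8, N2···H8 is down to 1.98 Å.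

Next on the bench is `C[O:16][c:13]1ccc[cH:14][c:9]1-[c:15]1[cH:10]ccn2nc(Nc3ccccc3)n[c:12]21`, compound Q. Its hinge, C9-C15, joins a methoxyphenyl ring to a fused ring system with a nitrogen at the ring junction, and the outer ring of that system carries a phenylamino group. Of the four atoms beside the axis of compound Q, C14 bears a hydrogen, C13 bears a methoxy group, C10 bears a hydrogen and C12 belongs to a fused ring. Going through the plane brings C13 of compound Q past C10 and C14 past C12. The twist of one ring against the other of compound Q is about 45° in the form it leaves, 0° at the transition state and about 45° in the form it reaches. At the transition state, where C13 of compound Q meets C10, O16···H10 is down to 1.98 Å.

The last drawing is `C[O:25][c:23]1ccc[cH:20][c:18]1-[c:21]1[cH:19]ccc[c:24]1[NH:17]C(=O)[C@@H]1CCCN1C(=O)CCc1nc2ccccc2[nH]1`, compound R. Its hinge, C18-C21, joins a methoxyphenyl ring to a benzene ring, and that benzene ring starts a long arm: the amide nitrogen N17, a pyrrolidine ring with a drawn stereocentre, a second amide, and a chain ending in a benzimidazole. Next to the axis of compound R, C24 bears a nitrogen substituent, C19 bears a hydrogen, C23 bears a methoxy group and C20 bears a hydrogen. At the saddle point C23 of compound R faces C19 and C20 faces C24. The angle between the two ring planes of compound R moves from about 60° through 3° at the saddle to about 60°. C24-N17 of compound R turns as well on the way. On the edge where C23 of compound R faces C19, the closest contact at the saddle point is O25···H19 at 1.93 Å.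

The potential was built to copy ωB97M-V with def2-TZVPD. Set the drawings side by side and a methoxy group sits beside the hinge in each one, while the far ends of the molecules part company, from the propyl amide to the phenylamino group to the benzimidazole chain. The molecules differ in more than the groups next to the axis. How do the barriers rank across the set?

Values are gas-phase electronic energy, counted from the first minimum. The calculation yields a barrier of 10.3 kcal/mol for compound P and a saddle point 4.0 kcal/mol above the start for compound Q. The same computation finds a barrier of 15.8 kcal/mol for compound R. A single starting conformer stands behind each barrier. The end minus the start of compound P is 0.0 kcal/mol, too little to call one the lower. The end minus the start of compound Q comes to 0.0 kcal/mol, and the two count as level. The step of compound R ends 1.1 kcal/mol above its start. The barriers rise in the order compound Q, compound P, compound R. Keep that order beside the drawings when you next sketch an analogue around one of these hinges. Each molecule has a single located transition state here, and more may exist.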